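`CC(C)(C)[C:4]1=[CH:9][C@H:5]([SiH3:1])[CH:3]=[CH:7]1`

The ring of the reactant has five carbon atoms. Round it run C5, C3, C7, C4 and C9, in that order. C5 is the one saturated ring carbon: it carries the silyl group, whose silicon atom Si1 has three hydrogens of its own, and one ring hydrogen. Its ring neighbours are C3 and C9, each with one hydrogen. C3 is doubly bonded to C7, and C9 is doubly bonded to C4. C4 carries the tert-butyl group, and it is bonded to neither C3 nor C5.

As drawn, the reaction is `CC(C)(C)[C:4]1=[CH:9][C@H:5]([SiH3:1])[CH:3]=[CH:7]1>>CC(C)(C)[C:4]1=[CH:7][C@@H:3]([SiH3:1])[CH:5]=[CH:9]1`. On the right, the silyl group and one hydrogen stand on C3, whose ring neighbours are C5 and C7. C5 is doubly bonded to C9, C7 is doubly bonded to C4, and the tert-butyl group stays on C4. Si1-C3 forms and Si1-C5 breaks. C5-C9 and C7-C4 each rise to a double bond, while C3-C7 and C4-C9 each drop to a single bond. As drawn, from left to right, this step is a [1,5]-sigmatropic shift of a silyl group around a cyclopentadiene ring. The two sides of this step are mirror images of one molecule, which a drawing without stereo marks does not show: the step is degenerate.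

Now to the path itself. Unless something else is named, an energy here is an electronic energy at B3LYP-D3(BJ)/def2-SVP in the gas phase, and a barrier is counted from the minimum at the reactant end of the path. The bond orders are of Wiberg's kind, in the IAO basis.

What stands at Si1-C3 and Si1-C5 at a point on the reactant side of the saddle point, and what is the energy there? In the calculation, 24% of the way along the stretch of the path in which the bonds change the electronic energy at B3LYP-D3(BJ)/def2-SVP in the gas phase lies 8.2 kcal/mol above the minimum at the reactant end of the path; Si1-C3 measures 2.39 Å (bond order 0.14), Si1-C5 measures 1.97 Å (0.73).

Where does the transition state lie on this stretch? In the calculation, the transition state lies at 50% of the stretch of the path in which the bonds change.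

How high is the transition state? The climb comes out as a barrier of 15.1 kcal/mol above the minimum at the reactant end of the path, in electronic energy at B3LYP-D3(BJ)/def2-SVP in the gas phase. Beside it stands a barrier of 13.8 kcal/mol above the minimum at the reactant end of the path, in electronic energy at ωB97M-V/def2-TZVP//B3LYP-D3(BJ)/def2-SVP in the gas phase.

How far have the bond changes come at the transition state? Judged by how far the bond changes have come at the transition state, 51% on average (under 40% early, over 60% late), the transition state is central; the per cent of the stretch says where it lies on the way, which is another measure. Along the path the bonds change in one stage.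

On the far side of the saddle point, what do Si1-C3 and Si1-C5 measure, and what is the energy? Along the same stretch, 98% of the way along the stretch of the path in which the bonds change the electronic energy at B3LYP-D3(BJ)/def2-SVP in the gas phase lies 3.5 kcal/mol above the minimum at the reactant end of the path; Si1-C3 measures 1.93 Å (bond order 0.78), Si1-C5 measures 2.58 Å (0.07). The path goes on beyond the point at 98% of that stretch: the energy there is still 3.5 kcal/mol above the minimum at the product end of the path. The step has a reaction energy between the minima at the two ends of the path, in electronic energy at B3LYP-D3(BJ)/def2-SVP in the gas phase that comes to 0.0 kcal/mol.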